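`CC(C)(C)[C:4]#[N+:1][S-:7].CS[CH:9]=[CH2:6]>>CS[C@@H:9]1[S:7][N:1]=[C:4](C(C)(C)C)[CH2:6]1`

`COC(OC)[C:4]#[N+:1][S-:7].CS[CH:9]=[CH2:6]>>COC(OC)[C:4]1=[N:1][S:7][C@@H:9](SC)[CH2:6]1`

The two reactions shown share their class: either one, taken from left to right as drawn, is a 1,3-dipolar cycloaddition of a nitrile sulfide to an alkene.

Both reactions take the same alkene, in which C9 carries the methylthio group and C6 is the methylene end, and both pair it with a nitrile sulfide, the chain of C4, N1 and S7 with a formal positive charge on N1 and a formal negative charge on S7. Two molecules stand on each left-hand side. One molecule stands on each right-hand side, and it contains a five-membered ring. Two new bonds close that ring: C4-C6 forms and S7-C9 forms. C6-C9 drops to a single bond, and C4-N1, drawn triple on the left-hand side, is drawn double on the right-hand side. The formal charges on N1 and S7 are gone from the right-hand side. No bond is lost outright in either reaction. The one group that is changed stands on C4: the tert-butyl member has a carbon carrying three methyl groups there, and the dimethoxymethyl member has a carbon carrying two methoxy groups and one hydrogen. On the left-hand side this group sits directly on the nitrile carbon C4, an atom whose bonds change. On the right-hand side it sits on the same atom, now a ring carbon bonded to C6 and doubly bonded to N1.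

Lower means further towards the negative; at 1.0 kcal/mol or less apart, two reaction energies are too close to call; only the medium changes; the reaction energies stay electronic and at B3LYP-D3(BJ)/def2-SVP; a reaction energy is, for both members, the difference between the separate, relaxed molecules of the two sides, left-hand side subtracted from right-hand side; reactants and products keep their gas-phase structures, and the solvent model is applied to these in a single-point calculation.

The tert-butyl member's reaction energy in the gas phase amounts to -46.1 kcal/mol, the dimethoxymethyl member's to -50.1 kcal/mol: a difference of 4.0 kcal/mol, and the dimethoxymethyl member lies lower.

In a conductor-like polarizable continuum model of toluene, -44.3 kcal/mol is computed as the reaction energy of the tert-butyl member, -48.9 kcal/mol as that of the dimethoxymethyl member: the dimethoxymethyl member is lower in reaction energy by 4.6 kcal/mol.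

Run the dimethoxymethyl member's reaction forwards and the tert-butyl member's backwards, on paper: the energy of that exchange is the dimethoxymethyl member's reaction energy less the tert-butyl member's.

The tert-butyl member's reaction energy shifts by +1.8 kcal/mol between the gas phase and the conductor-like model of toluene; the dimethoxymethyl member's shifts by +1.2 kcal/mol; the difference between the two changes by 0.6 kcal/mol, from -4.0 kcal/mol to -4.6 kcal/mol.

For 1,131 pairs from 621 reactions of the class, by size, reaction energies shift by 1.4 kcal/mol in the median and differences change by 0.4 kcal/mol; eight in ten differences change by no more than 0.8 kcal/mol; a lower member can be named in the gas phase in 879 pairs: in the conductor-like model of toluene the same member is lower in 854, the other in 1, and the call is too close in 24; this pair was itself counted.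

If the pair is a new one of this class, no correction is applied: the difference in the gas phase is taken over in the conductor-like model of toluene, and eight times out of ten that misses by 0.8 kcal/mol or less; the lower member stays the lower in 854 of 879 pairs that can be ranked; the 0.4 kcal/mol of a difference compares with 1.4 kcal/mol for a reaction energy on its own: at least double; whether the continuum model is right in itself, these counts do not say.

Held against that rule, this pair's difference changes by 0.6 kcal/mol, within the rule's 0.8 kcal/mol; in the gas phase as in the conductor-like model of toluene, the lower reaction energy belongs to the dimethoxymethyl member.

How often such an estimate holds was counted on some computed cases of the class; for further cases it may hold less often.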